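A: Take this step: `N(C(Cc1nc(-c2ncc(C#N)cc2O)sc1)=O)[C:9](C)C.[CH:4](C#N)=[CH2:5]>>N(C(Cc1nc(sc1)-c1ncc(C#N)cc1O)=O)[C:9]([CH2:5][CH:4]C#N)(C)C`. One bond forms, C9-C5, and none breaks; C5-C4 turns into a single bond.

B: What sits on the reacting atoms?

A: C9 is the radical carbon of the substrate, and it carries two methyl groups and the amide nitrogen. C5 is the methylene end of the acrylonitrile, and C4 bears the cyano group and one hydrogen.

B: Do the rings of the substrate touch those atoms?

A: They lie beyond the amide group, and neither is bonded to C9. In the product, C5 is a methylene between C9 and C4, and the unpaired electron sits on C4, beside the cyano group.

As drawn, the step is an addition of a carbon radical to an alkene with an acceptor group.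

B: How close do C9 and C5 come at the saddle point, and how long is C5-C4 there?

A: The alkene carries C5-C4 measuring 1.33 Å at the path's start. The two reacting carbons show C9-C5 at 2.27 Å at the transition state, and beside it C5-C4 measuring 1.36 Å in the transition state. The new bond has C9-C5 measuring 1.55 Å at the end of the path, beside C5-C4 at 1.49 Å at the product end of the path.

B: And how high does the barrier lie?

A: For the energies, gas-phase free energy (low modes after Grimme, 298 K, 1 atm) is meant, measured from the two partners' complex. The origin of energies and coordinates is a neural network potential named OrbMol v2. The computation yields a barrier that comes to 4.3 kcal/mol. The barrier counts from a single conformer and arrangement of the partners, and a lower one may exist.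

B: Where does the step come out?

A: The step comes with a reaction energy that comes to -18.3 kcal/mol between the minima at either end. The potential imitates ωB97M-V/def2-TZVPD.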